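What could the forecaster see, and what was hidden from it? It saw the drawn structures, the reactant `C[C:2]1=[C:4](O)[CH:3](C)[C:9]1(N)N` and the product `C[C:2](=[C:9](N)N)/[C:4](O)=[CH:3]\C`, the bonds that change, and the method. It saw none of the calculation's numbers.

What do the drawings alone say? The reactant is a ring of four carbon atoms: C2, C4, C3 and C9. C9 bears two amino groups, C3 a methyl group and a hydrogen, C4 a hydroxyl group, C2 a methyl group. C9-C3 breaks, and the ring is gone in the product, which is one open-chain molecule. C4-C3 rises to a double bond, C4-C2 drops to a single bond, and C9-C2 rises to a double bond. The four reacting atoms form a ring of four at the transition state.

How did the forecaster argue toward a barrier? The forecaster reasoned that the two amino groups on the breaking bond would push electron density into the developing double bonds. It reasoned that this should stabilise the transition state and bring the barrier down. The forecaster thought that the product would gain from conjugation of its two double bonds and from the opening of the small ring. It reasoned that the step should therefore release energy, and that a step of this kind with such help should have an early transition state. The forecaster expected the breaking bond to be only somewhat stretched there.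

What has to be known before any of this can be checked? To begin with, what the words mean: by bond order is meant the Wiberg bond order in the IAO basis, by charge the IAO charge, at B3LYP-D3(BJ)/def2-SVP on the data set's geometries. The saddle point shows C9-C3 at 2.26 Å at the transition state and a C9-C3 bond order of 0.41. On how much of that bond's change this is: C9-C3 stands at 57% of its change in bond order. What of the other three bonds of the ring? The calculation gives a C4-C3 bond order of 1.23, a C4-C2 bond order of 1.53 and a C9-C2 bond order of 1.11. Is charge divided between the two atoms that part? The calculation gives C3 with a charge of -0.31 e and C9 with a charge of 0.27 e.

Now the energies, and a sceptic asks what kind they are: energies are given in electronic energy at B3LYP-D3/TZVP in the gas phase, unless something else is named, and a barrier is counted from the reactant as the data set optimised it on its own. The RGD1 data set reports no path followed from this saddle point at a DFT level; it assigned the saddle point to this reaction with a trained classifier; the energies, at B3LYP-D3/TZVP, are the set's own, and the bond orders and charges are ours, at B3LYP-D3(BJ)/def2-SVP on the set's geometries. The data set lists this step in the opposite direction: the side told here as the reactant is the one that it lists as the product, and the barrier told here is counted from the data set's own energies of the saddle point and of that side.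

How high is the climb? The calculation gives a 22.8 kcal/mol barrier in electronic energy at B3LYP-D3/TZVP in the gas phase (above the reactant as the data set optimised it on its own). What separates the two sides? The calculation gives a reaction energy in electronic energy at B3LYP-D3/TZVP in the gas phase (between the molecules of the two sides, each as the data set optimised it on its own) that comes to -18.2 kcal/mol. And the way back? For closing the ring again the calculation gives a 41.0 kcal/mol reverse barrier in electronic energy at B3LYP-D3/TZVP in the gas phase (above the product as the data set optimised it on its own).

What remains is to go through the items one by one. On the barrier: the blind forecast of 23.0 kcal/mol for the barrier in electronic energy at B3LYP-D3/TZVP in the gas phase (above the reactant as the data set optimised it on its own) came out 0.2 kcal/mol too high, which counts as a hit. On the length of the breaking bond: the blind forecast of 2.08 Å for C9-C3 at the transition state came out 0.18 Å too short. On the position of the transition state: the blind forecast that the transition state would be early does not hold: this is a central transition state.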